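Student: What goes on in this step, and how much does it cost? `c1cc(C(N2CCN(CC2)C[C@H:6]([O:5][C:9](=[O:1])C)[CH2:7]n2c3ncnc-3c(nc2)-c2ccccc2)c2ccccc2)ccc1>>C[C:9]([OH:1])=[O:5].c1(-c2ccccc2)ncn(c2-c1ncn2)/[CH:7]=[CH:6]/CN1CCN(CC1)C(c1ccccc1)c1ccccc1`

Tutor: Let's begin with the drawing. C6 carries the acetate oxygen O5, one hydrogen, and a methylene group that leads to a piperazine ring with a diphenylmethyl group on its far nitrogen. Next door, C7 carries H7, a second hydrogen and a ring nitrogen of the phenyl-bearing purine. The carbonyl oxygen of the acetate is O1, on C9. The drawing shows a loss of acetic acid from an acetate.

Compare the two sides of the drawing. O1-H7 forms, while O5-C6 and C7-H7 break. C9-O1 turns into a single bond, C9-O5 rises to a double bond, and C6-C7 becomes a double bond. In the products, acetic acid carries the former H7 on O1, and the purine sits on C7 of the new alkene. What do these bonds look like at the transition state, and how high does that structure stand?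

Take the two bonds that must break. In the reactant the computation gives O5-C6 of length 1.44 Å at the start of the path and C7-H7 measuring 1.09 Å at the start of the path. And at the saddle point? The optimised structure has 1.22 Å for O1-H7 and 1.92 Å for O5-C6 and 1.38 Å for C7-H7 at the transition state.

How much of each bond is present there? Here GFN2-xTB supplied the bond orders, of Wiberg's kind. The three bonds that form or break come out as O1-H7 with a bond order of 0.43 in the transition state, O5-C6 with a bond order of 0.37 and C7-H7 with a bond order of 0.40. Around C9 and between C6 and C7, the same structure has C9-O1 with a bond order of 1.40, C9-O5 with a bond order of 1.48 and C6-C7 with a bond order of 1.30.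

Now the cost. Counting starts at the minimum on the reactant side, in gas-phase free energy (1 atm, 298 K, low modes treated after Grimme). The energies and geometries are those of OrbMol v2, which is a neural network potential. The potential was trained to match ωB97M-V in def2-TZVPD. A small network taught on like steps at the potential's target DFT level adjusted the electronic energies and left the geometries unchanged. For this step the calculation shows a 43.3 kcal/mol barrier. And where does the step finish? It has a 9.7 kcal/mol reaction energy, between the path's two minima, the products lying together as one complex. The barrier comes from one starting conformer. The correction enters the electronic energy only, and the thermal terms are the potential's own.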